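What is the barrier of the step `FC(F)(F)/C=C/[CH:6]=[CH:7]\[CH:9]=[CH:5]/[CH2:3]C(F)(F)F>>FC(F)(F)/C=C/[CH2:6]/[CH:7]=[CH:9]\[CH:5]=[CH:3]\C(F)(F)F`, and on which choices does its number depend?

C3 is a saturated carbon that carries a trifluoromethyl group, H3 and one further hydrogen. C3 is bonded to C5, and the chain runs on through C9 and C7 to C6. Double bonds are drawn at C5-C9 and C7-C6. C6 carries a vinyl arm that ends in the second trifluoromethyl group. As drawn, from left to right, this step is a [1,5]-sigmatropic hydrogen shift. H3-C3 breaks and H3-C6 forms in the same step. C5-C9 and C7-C6 drop to single bonds, while C3-C5 and C9-C7 rise to double bonds.

The forecaster thought that a hydrogen bridging C3 and C6 in a bent ring would cost energy. It reasoned, probably mistakenly, that the trifluoromethyl group on C3 would weaken the H3-C3 bond slightly; such a group generally makes an adjacent C-H bond more acidic but stronger toward homolysis. It reasoned that the double bond beyond C6 should extend delocalization in the transition state and lower the barrier a little. The forecaster assumed that the lowest minimum would be an extended conformer, and it expected a conformational cost on the way to the reactive geometry. For the reaction energy, the forecaster reasoned that the product would lose delocalization, since a conjugated triene gives way to a diene plus an isolated alkene. It expected vinylic trifluoromethyl groups and a trans terminal alkene to win part of that back. The forecaster concluded that the step should be nearly thermoneutral and slightly uphill.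

Now to the numbers: unless something else is named, an energy here is an electronic energy at ωB97M-V/def2-TZVP on geometries from B3LYP-D3(BJ)/def2-SVP in the gas phase, and a barrier is counted from the reactant at its lowest located minimum. On this footing the calculation arrives at a barrier in electronic energy above the reactant at its lowest located minimum at ωB97M-V/def2-TZVP//B3LYP-D3(BJ)/def2-SVP in the gas phase that comes to 42.5 kcal/mol. As to the height of the climb, the blind forecast of 36.0 kcal/mol for the barrier in electronic energy above the reactant at its lowest located minimum at ωB97M-V/def2-TZVP//B3LYP-D3(BJ)/def2-SVP in the gas phase lies 6.5 kcal/mol under the calculated value.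

The minimum at the reactant end of the path is a starting point of its own, and from it the count gives a barrier in electronic energy above the minimum at the reactant end of the path at ωB97M-V/def2-TZVP//B3LYP-D3(BJ)/def2-SVP in the gas phase that comes to 38.3 kcal/mol.

The level of theory is a choice of its own: keeping the structures of the saddle point and of the minima on both sides as B3LYP-D3(BJ)/def2-SVP gave them, the barrier in electronic energy above the reactant at its lowest located minimum in the gas phase is 40.1 kcal/mol at B3LYP-D3(BJ)/def2-SVP, 42.4 kcal/mol at M06-2X/6-31G(d), 39.3 kcal/mol at PBE0-D3(BJ)/def2-TZVP, 42.5 kcal/mol at ωB97X-D/def2-TZVP and 42.5 kcal/mol at ωB97M-V/def2-TZVP. In electronic energy in the gas phase, the change from B3LYP-D3(BJ)/def2-SVP to M06-2X/6-31G(d)//B3LYP-D3(BJ)/def2-SVP raises the barrier, counted from the reactant at its lowest located minimum, by 2.3 kcal/mol. Likewise, in electronic energy in the gas phase, the change from B3LYP-D3(BJ)/def2-SVP to ωB97X-D/def2-TZVP//B3LYP-D3(BJ)/def2-SVP raises the barrier, counted from the reactant at its lowest located minimum, by 2.4 kcal/mol. For the remaining functional, in electronic energy in the gas phase, the change from B3LYP-D3(BJ)/def2-SVP to PBE0-D3(BJ)/def2-TZVP//B3LYP-D3(BJ)/def2-SVP moves the barrier, counted from the reactant at its lowest located minimum, by 0.8 kcal/mol, which counts as about the same.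

Continuum solvent models come last. Going from the gas phase to a conductor-like polarizable continuum model of acetonitrile at B3LYP-D3(BJ)/def2-SVP, in electronic energy, moves the barrier, counted from the reactant at its lowest located minimum, by 0.8 kcal/mol, which counts as about the same, while going from the gas phase to the SMD (solvation model based on density) continuum model of acetonitrile at B3LYP-D3(BJ)/def2-SVP, in electronic energy, raises the barrier, counted from the reactant at its lowest located minimum, by 1.2 kcal/mol. Going from the gas phase to a conductor-like polarizable continuum model of toluene at B3LYP-D3(BJ)/def2-SVP, in electronic energy, moves the barrier, counted from the reactant at its lowest located minimum, by 0.5 kcal/mol, which counts as about the same, while going from the gas phase to the SMD (solvation model based on density) continuum model of toluene at B3LYP-D3(BJ)/def2-SVP, in electronic energy, moves the barrier, counted from the reactant at its lowest located minimum, by 0.6 kcal/mol, which counts as about the same.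

Where does the step lead? The path closes with a 2.0 kcal/mol reaction energy in electronic energy between the minima at the two ends of the path at ωB97M-V/def2-TZVP//B3LYP-D3(BJ)/def2-SVP in the gas phase. The geometry's own level has a 4.3 kcal/mol reaction energy in electronic energy between the minima at the two ends of the path at B3LYP-D3(BJ)/def2-SVP in the gas phase. The calculation also holds a 5.4 kcal/mol reaction energy in electronic energy between the separate, relaxed molecules of the two sides at ωB97M-V/def2-TZVP//B3LYP-D3(BJ)/def2-SVP in the gas phase. The blind forecast of 2.0 kcal/mol for the reaction energy in electronic energy between the separate, relaxed molecules of the two sides at ωB97M-V/def2-TZVP//B3LYP-D3(BJ)/def2-SVP in the gas phase lies 3.4 kcal/mol under the calculated value.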